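Take this step, class: `c1c[n:2][c:6]([N:1]=[N+:5]=[N-:9])o1>>c1c[n:2]2[n:9][n:5][n:1][c:6]2o1`.

What strikes someone who has only these structures in front of them? The forecaster thought that the azide chain would have to bend from its near-linear shape. It also reasoned that N2 would have to give up part of its lone-pair character in the ring.

Now read the drawing with me. The chain N1, N5, N9 hangs on C6, and C6 stands between N2 and the ring oxygen. In the product N9 is bonded to N2, so a new five-membered ring closes, and it shares C6-N2 with the old ring. N2-N9 is the new bond, and nothing is drawn as breaking.

As drawn, from left to right, this step is an azide-tetrazole ring closure.

What would the climb cost? The forecaster reasoned that the barrier would be paid mainly in the distortion of the azide and in the loss suffered by the ring. It expected the new ring bond and the forming tetrazole to pay part of that back. What about the ring oxygen? The forecaster argued that this oxygen would make N2 a weaker donor. That should raise the barrier somewhat, and the forecaster concluded that its estimate should sit a little above the centre of its range.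

How long would the new bond be at the top? The forecaster expected it to be still long there, because the pi system should reorganise before the sigma bond is complete. And the look of the transition state? The forecaster judged that the step would be neither strongly exothermic nor strongly endothermic, so the transition state should be central. It concluded that the forming bond would stand partway between a contact and a full bond.

Now open the calculation. Unless something else is named, an energy here is a free energy (low modes after Grimme, 1 atm) at ωB97M-V/def2-TZVP on geometries from B3LYP-D3(BJ)/def2-SVP in the gas phase, and a barrier is counted from the minimum at the reactant end of the path. What kind of path do you walk? The path runs in one stage. How high is the climb? The calculation gives a barrier of 27.7 kcal/mol in free energy (low modes after Grimme, 1 atm) above the minimum at the reactant end of the path at ωB97M-V/def2-TZVP//B3LYP-D3(BJ)/def2-SVP in the gas phase. The blind forecast of 23.0 kcal/mol for the barrier in free energy (low modes after Grimme, 1 atm) above the minimum at the reactant end of the path at ωB97M-V/def2-TZVP//B3LYP-D3(BJ)/def2-SVP in the gas phase came out 4.7 kcal/mol too low.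

How do the two ends of the path compare? Here you get a reaction energy in free energy (low modes after Grimme, 1 atm) between the minima at the two ends of the path at ωB97M-V/def2-TZVP//B3LYP-D3(BJ)/def2-SVP in the gas phase that comes to 10.7 kcal/mol.

Now the new bond. Look at the close of the path, where you find an N2-N9 distance of 1.35 Å at the product end of the path. At the top of the climb the optimised structure has an N2-N9 distance of 1.87 Å at the transition state. The forecast of 2.05 Å for N2-N9 came out 0.18 Å too long.

By bond order is meant the Wiberg bond order in the IAO basis, by charge the IAO charge, at B3LYP-D3(BJ)/def2-SVP. Follow the two atoms that meet. The path opens with N2 with a charge of -0.36 e at the reactant end of the path beside N9 with a charge of -0.11 e. Next you see N2 with a charge of -0.22 e at the transition state and N9 with a charge of -0.04 e.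

How far have the bonds come? You read a bond order of 0.55 for N2-N9, and N2-N9 stands at 45% of its change in bond order. The neighbouring bonds show a bond order of 1.26 for C6-N1, a bond order of 2.03 for N5-N9 and a bond order of 1.41 for C6-N2. The blind forecast that the transition state would be central holds: this is a central transition state.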